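`[CH:8]#[N+:4][NH-:1].CC(=O)[C:7]1=[CH:3]C(=O)C=CC1=O`

The forecaster reasoned that the C7-C3 double bond should be strongly electron-poor, with a ring carbonyl on either side and an acetyl group on C7. It reasoned that the empty orbital of that bond should lie very low and that the carbon end C8 of the other molecule should be electron-rich. That pairing should give a small gap and a low barrier. The forecaster reasoned that C8 would normally lead as the more nucleophilic end. It argued that the fully substituted C7 should pull the other way and that the methine C3 should draw the attack. It expected the carbon-carbon bond to be somewhat more advanced than the carbon-nitrogen bond. The forecaster concluded that the transition state should be early, since the barrier should be low and the product bonds should be far from formed.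

What has to be known before any of that can be tested? The first thing is what is drawn. As drawn, from left to right, this step is a 1,3-dipolar cycloaddition of a nitrile imine to an alkene. Partner A is `[CH:8]#[N+:4][NH-:1]`, which bears N1, N4 and C8, and partner B is `CC(=O)[C:7]1=[CH:3]C(=O)C=CC1=O`, which bears C3 and C7. The second molecule is a ring of six carbon atoms, with the acetyl group on C7 and a hydrogen on C3. Two bonds must form, C8-C7 and N1-C3, and C7-C3 drops to a single bond while C8-N4 drops to a double bond. These new bonds close a ring of five atoms: N1, N4, C8, C7 and C3.

Is there an intermediate to reckon with? The path has a single stage.

How far apart do the reacting ends stand at the saddle point? The optimised structure has C8-C7 at 2.38 Å at the transition state, and the forecast of 2.25 Å for C8-C7 came out 0.13 Å too short, which counts as a hit. For the nitrogen end, the calculation places N1-C3 at 2.21 Å. The forecast of 2.45 Å for N1-C3 came out 0.24 Å too long. Against these stand C8-C7 at 1.53 Å at the product end of the path and N1-C3 at 1.47 Å.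

How much bonding do those distances carry? The charges are IAO charges and the bond orders are of Wiberg's kind, in the IAO basis, at B3LYP-D3(BJ)/def2-SVP. The saddle point carries C8-C7 with a bond order of 0.21 at the transition state and N1-C3 with a bond order of 0.29. The three bonds already present come in at C8-N4 with a bond order of 2.18, C7-C3 with a bond order of 1.47 and N4-N1 with a bond order of 1.46. What share of the change does that make for the new bonds? C8-C7 stands at 20% of its change in bond order, and N1-C3 stands at 28% of its change in bond order. The forecast that the carbon-carbon bond would be the more advanced does not hold. The two forming bonds have made 24% of their change in bond order on average. The blind forecast that the transition state would be early holds: the transition state is early.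

Which way does charge move between the molecules? Partner A has given up 0.20 e of charge at the transition state, and partner B has taken up 0.20 e of charge at the transition state. Which orbitals are on offer? Partner A has the HOMO of partner A at -6.5 eV at B3LYP-D3(BJ)/def2-SVP and the LUMO of partner A at -0.7 eV at B3LYP-D3(BJ)/def2-SVP. Partner B has the HOMO of partner B at -7.4 eV at B3LYP-D3(BJ)/def2-SVP and the LUMO of partner B at -4.1 eV at B3LYP-D3(BJ)/def2-SVP. The gap from the HOMO of partner B to the LUMO of partner A at B3LYP-D3(BJ)/def2-SVP, 6.7 eV, is larger than the gap from the HOMO of partner A to the LUMO of partner B at B3LYP-D3(BJ)/def2-SVP, 2.5 eV.

What remains is the energy, and its terms need fixing before any figure is trusted: the level is B3LYP-D3(BJ)/def2-TZVP//B3LYP-D3(BJ)/def2-SVP in the gas phase and the energies are given in electronic energy, unless something else is named; a barrier is counted from the separated molecules. What does it cost to bend each partner into its saddle-point shape? The electronic distortion energy of partner B at B3LYP-D3(BJ)/def2-SVP in the gas phase, 3.7 kcal/mol, is smaller than that of partner A, 11.1 kcal/mol. Against that cost stands an electronic interaction energy of -20.8 kcal/mol between the two distorted partners at the transition state at B3LYP-D3(BJ)/def2-SVP in the gas phase. The whole step carries a reaction energy of -53.1 kcal/mol in electronic energy between the separate, relaxed molecules of the two sides at B3LYP-D3(BJ)/def2-TZVP//B3LYP-D3(BJ)/def2-SVP in the gas phase.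

How high is the pass itself? The climb appears as a barrier in electronic energy above the complex of the two partners at B3LYP-D3(BJ)/def2-TZVP//B3LYP-D3(BJ)/def2-SVP in the gas phase that comes to 5.4 kcal/mol. Next comes a barrier in electronic energy above the separated molecules at B3LYP-D3(BJ)/def2-TZVP//B3LYP-D3(BJ)/def2-SVP in the gas phase that comes to -3.1 kcal/mol. The blind forecast of 6.5 kcal/mol for the barrier in electronic energy above the separated molecules at B3LYP-D3(BJ)/def2-TZVP//B3LYP-D3(BJ)/def2-SVP in the gas phase came out 9.6 kcal/mol too high. This step's reaction energy is better taken from ωB97M-V/def2-TZVP, which on the same geometries gives -65.4 kcal/mol.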